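`O=[C:5]=[CH:8]/[CH:7]=[C:4](/c1ccccc1F)[CH:6]=[CH2:9]`

The bonds to be made and broken lie on the chain of atoms C5, C8, C7, C4, C6 and C9 in `O=[C:5]=[CH:8]/[CH:7]=[C:4](/c1ccccc1F)[CH:6]=[CH2:9]>>O=[C:5]1[CH2:9][CH:6]=[C:4](c2ccccc2F)[CH:7]=[CH:8]1`. As drawn, from left to right, this step is a six-electron ring closure of a dienylketene to a cyclohexa-2,4-dienone.

What is the reactant? It is an open chain of six carbons with an aryl group on it. C5 is the ketene carbon: it carries the oxygen by a double bond and is also doubly bonded to C8. C8 bears one hydrogen and is singly bonded to C7. C7 bears one hydrogen and is doubly bonded to C4. C4 carries the fluorophenyl group, whose fluorine sits on the aryl carbon next to the one attached to C4, and is singly bonded to C6. C6 bears one hydrogen and is doubly bonded to C9, the end of the chain, a methylene carbon with two hydrogens. As drawn, C8 and C6 stand on the same side of the C7-C4 double bond.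

Which bond is new? One bond forms, C5-C9, and it joins the two ends of the chain. No bond breaks.

What becomes of the five bonds of the chain? C5-C8 drops to a single bond. C8-C7 rises to a double bond. C7-C4 drops to a single bond. C4-C6 rises to a double bond. C6-C9 drops to a single bond. The double bond from C5 to oxygen stays as drawn, and no bond of the fluorophenyl group changes.

What is new in the product `O=[C:5]1[CH:8]=[CH:7][C:4](c2ccccc2F)=[CH:6][CH2:9]1`? A six-membered ring of carbons now stands where the chain stood. C5 is a ring ketone carbon, C9 keeps its two hydrogens as a ring methylene, and C4 bears the fluorophenyl group on the ring.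

In this class one molecule passes through the saddle point; level, geometries and harmonic frequencies: B3LYP-D3(BJ)/def2-SVP; an ideal gas, 298.15 K, 1 atm; barriers count from the minimum at the reactant end of the path. From electronic to Gibbs free energy a barrier adds three changes: zero-point energy, thermal enthalpy, and entropy times minus the temperature. A correction of +1.1 kcal/mol leads from 6.5 kcal/mol in electronic energy to 7.6 kcal/mol in free energy. By itself the entropy term is +1.9 kcal/mol: on one molecule's way to the saddle point, translation and nearly all rotation stay as they were. Four in five of 53 counted reactions of the class show a correction from +0.6 kcal/mol to +1.2 kcal/mol, median +1.0 kcal/mol; here it lies inside that range. For a further reaction of the class: its electronic barrier plus 1.0 kcal/mol, margin 0.4 kcal/mol: enough in at least four of five counted reactions. This reaction's own sum, 7.5 kcal/mol, misses the computed 7.6 kcal/mol by 0.1 kcal/mol: inside the margin.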